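Question: in `Fc1ccccc1/[C:6]([CH3:2])=[CH:8]/[CH:9]=[O:3]>>Fc1ccccc1[C:6](=[CH2:2])/[CH:8]=[CH:9]\[OH:3]`, which bonds change between which atoms, and what sits at the reacting atoms?

In the reactant, C2 is a methyl carbon bonded to C6, and C6 also carries a phenyl ring with a fluorine on the ring carbon next to the point of attachment. C6 is joined by a double bond to C8, which bears one hydrogen and links to C9, the aldehyde carbon, with its double bond to O3.

The step drawn here, read from left to right, is a [1,5] sigmatropic shift of hydrogen from a methyl group, cis to the carbonyl group, to the oxygen of an enone or enal, giving a dienol.

H2 passes from C2 to O3: the H2-C2 bond breaks and the H2-O3 bond forms. C2-C6 rises to a double bond, which makes C2 a methylene end with two hydrogens. C6-C8 drops to a single bond, C8-C9 rises to a double bond, and C9-O3 drops to a single bond. In the product, O3 and H2 form a hydroxyl group on C9, and this group and C6 stand cis across the C8-C9 double bond.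

Every barrier is taken from the reactant at its lowest located minimum; the geometries are those optimised in the gas phase, and a solvent model enters by single-point energies on them; the barriers told here are electronic energies, all at B3LYP-D3(BJ)/def2-SVP. For this step the calculation gives a barrier of 26.9 kcal/mol in the gas phase and of 27.6 kcal/mol in a conductor-like polarizable continuum model of acetonitrile, and the shift is +0.7 kcal/mol. Across the 169 steps counted in this class, this change of medium moves the barrier by +1.1 kcal/mol in the median; +0.7 kcal/mol to +1.5 kcal/mol covers eight of ten steps; this step is one of the counted; it lies at the lower edge of that span. If a further step of this class is in question, the barrier in the conductor-like model of acetonitrile is estimated as the one in the gas phase plus 1.1 kcal/mol; the margin that goes with the estimate is 0.4 kcal/mol, the farthest that the span runs from its median; the margin is as wide as the shift scatters in the class and says nothing of a model's accuracy. Worked through for this step, 26.9 kcal/mol plus 1.1 kcal/mol equals 28.0 kcal/mol; the calculation in the conductor-like model of acetonitrile gives 27.6 kcal/mol, and that leaves 0.4 kcal/mol, inside the margin; with nothing added the gap would be 0.7 kcal/mol.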